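Which bonds change in this step, `CO[C:6]([O:4][CH2:3][C:7](c1ccc(C#N)cc1)=[CH2:1])=[S:9]>>CO[C:6](=[O:4])[S:9][CH2:1][C:7](c1ccc(C#N)cc1)=[CH2:3]`, and what stands on each side of the arrow?

Start with the two bonds that the drawing makes and breaks: S9-C1 forms and O4-C3 breaks.

The step drawn here, read from left to right, is a [3,3] rearrangement of an O-allylic thiono compound to the S-allylic thiolo compound, drawn as one step.

Now take the left side, the reactant, and read it atom by atom. Its carbon C6 carries a methoxy group, a double bond to S9 and a single bond to O4. O4 is joined to the methylene carbon C3, and C3 is joined to C7. C7 bears a phenyl ring with a cyano group in the para position, and it has a double bond to the methylene end C1.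

On the right side, the product, C6 carries the methoxy group, a double bond to O4 and a single bond to S9. S9 is joined to the methylene carbon C1, and C1 is joined to C7. C7 bears the cyanophenyl ring and has a double bond to the methylene end C3.

Around the new and the lost bond, the drawing shows four others changing. C6-O4 rises to a double bond, and S9-C6 drops to a single bond. On the carbon side, C3-C7 rises to a double bond, and C7-C1 drops to a single bond.

Look next at what sits on the reacting carbons. C1 and C3 each carry two hydrogens on both sides of the arrow. C7 carries no hydrogen on either side: its three partners are C1, C3 and the ring. Reactant and product are isomers, with the same atoms on both sides.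

Each reaction energy is taken between the reactant and the product, each at its lowest located minimum; the geometries come from B3LYP-D3(BJ)/def2-SVP and stay the same at both levels; the comparison is of electronic energies in the gas phase.

At B3LYP-D3(BJ)/def2-SVP this step's reaction energy is -15.3 kcal/mol; at B3LYP-D3(BJ)/def2-TZVP it is -17.9 kcal/mol: the reaction energy shifts by -2.6 kcal/mol.

Within the class, over 367 counted steps, the median shift is -2.3 kcal/mol and eight of ten fall between -2.7 kcal/mol and -1.8 kcal/mol; among those counted, this step lies inside that span.

With a further step of this class in hand, the class's rule gives that step's reaction energy at B3LYP-D3(BJ)/def2-TZVP as the one at B3LYP-D3(BJ)/def2-SVP less 2.3 kcal/mol, allowing 0.5 kcal/mol (how far that span reaches from its median); the margin is on the shift between the two levels alone, not on how accurate either level is.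

For this step the rule yields -15.3 kcal/mol less 2.3 kcal/mol, that is -17.6 kcal/mol, against -17.9 kcal/mol at B3LYP-D3(BJ)/def2-TZVP; the difference, 0.3 kcal/mol, is inside the margin; if the 2.3 kcal/mol is left out, the gap comes to 2.6 kcal/mol.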